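Which groups sit at the reacting atoms in `C[C@:5]1(c2ccncc2)[CH:4]=[CH:3][CH2:2][S:1]1(=O)=O>>C/[C:5](c1ccncc1)=[CH:4]\[CH:3]=[CH2:2].O=[S:1]=O`? S1 carries two oxygens, C5 carries a methyl group and a pyridine ring joined through the carbon opposite its nitrogen, and C2 is a methylene group. As drawn, from left to right, this step is a cheletropic loss of sulfur dioxide from a 3-sulfolene to a diene. What is the reactant, then? You are looking at `C[C@:5]1(c2ccncc2)[CH:4]=[CH:3][CH2:2][S:1]1(=O)=O`, a five-membered ring. S1 closes that ring between C2 and C5, and C4-C3 is its double bond, with one hydrogen on each of these two carbons. C5 is a stereocentre as drawn. And the product side? You get two molecules: the diene `[CH2:2]=[CH:3]/[CH:4]=[C:5](\C)c1ccncc1` and sulfur dioxide, `O=[S:1]=O`, which is S1 with its two oxygens. Which bonds are gone? C5-S1 breaks and C2-S1 breaks. Which are new? C5-C4 rises to a double bond and C3-C2 rises to a double bond, while C4-C3 drops to a single bond. Now look at C5-C4 in the diene: it is drawn with the methyl group on the same side as C3. The energies are electronic, in the gas phase; reaction energies are differences between the separate, relaxed molecules of the two sides; both levels are run on one set of geometries, from B3LYP-D3(BJ)/def2-SVP. This step's reaction energy is 5.4 kcal/mol at B3LYP-D3(BJ)/def2-SVP and 13.6 kcal/mol at ωB97M-V/def2-TZVP; that is a shift of +8.2 kcal/mol. For this class (493 counted steps), shifts run from +7.6 kcal/mol to +10.1 kcal/mol in eight cases of ten, with a median of +8.8 kcal/mol; among those counted, this step lies inside that span. Given a further step of the class, the reaction energy at ωB97M-V/def2-TZVP is estimated as the one at B3LYP-D3(BJ)/def2-SVP plus 8.8 kcal/mol, give or take 1.3 kcal/mol, as far as that span reaches from the median; such a margin covers the move from one level to the other and says nothing of the error left at the second. For this step the rule yields 5.4 kcal/mol plus 8.8 kcal/mol, that is 14.2 kcal/mol, against 13.6 kcal/mol at ωB97M-V/def2-TZVP, 0.6 kcal/mol away, inside the margin.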